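`[CH:2]#[N+:3][NH-:7].C1CC([CH:4]=[CH2:1])C1`

Bonds to make: C2-C4 and N7-C1, in `[CH:2]#[N+:3][NH-:7].C1CC([CH:4]=[CH2:1])C1>>C1CC([C@@H:4]2[CH:2]=[N:3][NH:7][CH2:1]2)C1`. The step drawn here, read from left to right, is a 1,3-dipolar cycloaddition of a nitrile imine to an alkene.

The nitrile imine is the three-atom chain C2, N3, N7: C2 carries one hydrogen and is triple-bonded to N3, N3 has a formal positive charge, and N7 carries one hydrogen and a formal negative charge. The alkene has C4 and C1 joined by a double bond; C1 is a methylene end, and C4 carries one hydrogen and a cyclobutane ring. The product side is one neutral molecule, with a five-membered ring running C2, N3, N7, C1, C4 and back to C2. C4-C1 drops to a single bond. C2-N3, triple on the left, is a double bond on the right. Both formal charges are gone. C4 is a stereocentre in the product, drawn as one configuration, and its cyclobutane ring is now a substituent on the new ring.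

One set of geometries, optimised at B3LYP-D3(BJ)/def2-SVP, serves both levels; electronic energies in the gas phase are used throughout; reaction energies are differences between the separate, relaxed molecules of the two sides. This step's reaction energy is -64.3 kcal/mol at M06-2X/def2-TZVP and -67.2 kcal/mol at ωB97M-V/def2-TZVP; the shift is -2.9 kcal/mol. Over 323 counted steps of this class, the median shift is -3.4 kcal/mol and eight of ten fall between -4.1 kcal/mol and -2.9 kcal/mol; among those counted, this step lies at the upper end of that span. Given a further step of the class, take 3.4 kcal/mol off its reaction energy at M06-2X/def2-TZVP to estimate the one at ωB97M-V/def2-TZVP, allowing 0.7 kcal/mol, as far as that span reaches from the median; the margin tells how well the one level can stand in for the other in this class, not how accurate either is. On this step: -64.3 kcal/mol less 3.4 kcal/mol gives -67.7 kcal/mol, where ωB97M-V/def2-TZVP gives -67.2 kcal/mol; the difference, 0.5 kcal/mol, is inside the margin.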